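`C=CC[N+:4](=[CH2:7])[O-:8].C/[CH:9]=[CH:1]/C(F)(F)F>>C=CC[N:4]1[CH2:7][C@H:9](C)[C@@H:1](C(F)(F)F)[O:8]1`

`C=CC[N+:4](=[CH2:7])[O-:8].C/[CH:9]=[CH:1]/C>>C=CC[N:4]1[CH2:7][C@@H:9](C)[C@H:1](C)[O:8]1`

Read from left to right, both reactions drawn here are of one class: each is a 1,3-dipolar cycloaddition of a nitrone to an alkene.

The single change between the two structures is the group on C1: a trifluoromethyl group in the trifluoromethyl member, a methyl group in the methyl member. That group stands directly on C1, an atom that receives a new bond, and C1 is bonded to C9, the other alkene carbon. The alkene in each member is drawn trans, and C9 carries a methyl group in both. The nitrone is the same molecule in both members: C7 is a methylene end double-bonded to N4, N4 bears a formal positive charge and an allyl group, and O8 on N4 bears a formal negative charge. Two bonds form in both reactions, C7-C9 and O8-C1. C7-N4 drops to a single bond, and C9-C1 drops to a single bond; as drawn, no bond breaks outright. The allyl group stands apart from these changes, its carbon-carbon double bond intact in the products. Each product is an isoxazolidine, a saturated five-membered ring running N4, C7, C9, C1, O8 and closed by the bond between O8 and N4, with the allyl group on N4, the methyl group on C9 and the varied group on C1.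

All barriers here are electronic energies from one level, B3LYP-D3(BJ)/def2-SVP; either member's barrier starts from the separated molecules; gaps of 1.0 kcal/mol or less are left uncalled; one set of geometries, from the gas phase, serves both media.

In the gas phase the calculation gives 6.2 kcal/mol for the trifluoromethyl member and 8.0 kcal/mol for the methyl member; between the two lies a gap of 1.8 kcal/mol, the trifluoromethyl member being the lower.

The trifluoromethyl member's barrier stands at 7.4 kcal/mol and the methyl member's at 9.4 kcal/mol in a conductor-like polarizable continuum model of toluene; the gap is 2.0 kcal/mol, and the lower barrier is the trifluoromethyl member's.

Going from the gas phase to the conductor-like model of toluene, the barrier of the trifluoromethyl member moves by +1.2 kcal/mol, that of the methyl member by +1.4 kcal/mol; with its sign, as the methyl member's barrier less the trifluoromethyl member's, the gap reads +1.8 kcal/mol and then +2.0 kcal/mol: a move of 0.2 kcal/mol.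

Taking the counted pairs of the class together, 161 pairs of 208 reactions, a gap moves by 0.2 kcal/mol in the median where a barrier moves by 1.5 kcal/mol (sizes alone), and by 0.5 kcal/mol or less in eight pairs of ten; the order that is called in the gas phase, in 97 pairs, stands in the conductor-like model of toluene in 87, is turned round in none and is too close to call in 10; this pair is one of those counted.

Where a further pair of the class comes in, what the gap is in the gas phase serves as the estimate in the conductor-like model of toluene, and eight of ten stay within 0.5 kcal/mol of that; a barrier by itself moves by 1.5 kcal/mol in the median, at least twice as far as a gap (0.2 kcal/mol); how true the continuum model is lies outside these numbers.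

The gap of this pair moves by 0.2 kcal/mol, which lies within the 0.5 kcal/mol that covers eight cases of ten; the order of the two holds, with the trifluoromethyl member the lower in the gas phase as in the conductor-like model of toluene.

How often such an estimate holds was counted on some computed cases of the class; for further cases it may hold less often.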